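Which groups sit on or next to the reacting atoms? The step as drawn is `Br[c:5]1[cH:1][cH:9]o[cH:3]1.N#C/[CH:2]=[CH:8]/C(F)(F)F>>N#C[C@@H:2]1[C@@H:3]2O[C@@H:9]([CH:1]=[C:5]2Br)[C@H:8]1C(F)(F)F`. In the first partner the ring has five members, one of them oxygen. C3 and C9 are the two carbons joined to that oxygen, and the bromine sits on C5, the neighbour of C3. In the second partner the cyano group sits on C2 and the trifluoromethyl group on C8.

What does the drawing ask of these atoms? The step drawn here, read from left to right, is a Diels-Alder reaction. C9-C8 and C3-C2 form. C1-C5 rises to a double bond. C9-C1 drops to a single bond, as do C5-C3 and C8-C2. The oxygen bridges C3 and C9 in the product, and the bromine stays on C5.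

What could one foresee from these structures? The forecaster expected both groups on the alkene to make it a good partner for the ring. That should pull the barrier below what an unactivated alkene would need. The forecaster reasoned that the gain from the new carbon-carbon bonds would be partly spent on the lost stabilisation of the ring and on the bridged bicyclic product. It concluded that the step would still run downhill.

How high is the climb? Unless something else is named, an energy here is an electronic energy at ωB97M-V/def2-TZVP on geometries from B3LYP-D3(BJ)/def2-SVP in the gas phase, and a barrier is counted from the separated molecules. The calculation places the saddle point at a barrier in electronic energy above the separated molecules at ωB97M-V/def2-TZVP//B3LYP-D3(BJ)/def2-SVP in the gas phase that comes to 14.2 kcal/mol. The blind forecast of 19.0 kcal/mol for the barrier in electronic energy above the separated molecules at ωB97M-V/def2-TZVP//B3LYP-D3(BJ)/def2-SVP in the gas phase lies 4.8 kcal/mol over the calculated value.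

What becomes of that figure when the kind of energy changes? Next in line stands a barrier in electronic energy with zero-point energy above the separated molecules at ωB97M-V/def2-TZVP//B3LYP-D3(BJ)/def2-SVP in the gas phase that comes to 15.4 kcal/mol. The enthalpy of activation is the heat content of the saddle point minus that of the separated molecules, with zero-point and thermal energy counted in. For this step the calculation has a barrier in enthalpy above the separated molecules at ωB97M-V/def2-TZVP//B3LYP-D3(BJ)/def2-SVP in the gas phase that comes to 14.8 kcal/mol. Free energy brings a barrier in free energy (harmonic, 1 atm) above the separated molecules at ωB97M-V/def2-TZVP//B3LYP-D3(BJ)/def2-SVP in the gas phase that comes to 29.1 kcal/mol. A separate treatment of the low modes and a change of standard state lead to a barrier in free energy (low modes after Grimme, 1 M) above the separated molecules at ωB97M-V/def2-TZVP//B3LYP-D3(BJ)/def2-SVP in the gas phase that comes to 28.0 kcal/mol.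

What do other levels make of the same geometries? The barrier in electronic energy above the separated molecules in the gas phase, always with the saddle point and the minima on both sides as optimised at B3LYP-D3(BJ)/def2-SVP, comes to 10.9 kcal/mol at B3LYP-D3(BJ)/def2-SVP, 19.7 kcal/mol at B3LYP/6-31G(d), 15.5 kcal/mol at B3LYP-D3(BJ)/def2-TZVP, 12.6 kcal/mol at ωB97X-D/def2-SVP and 14.2 kcal/mol at ωB97M-V/def2-TZVP.

What does a continuum around the molecules do? Going from the gas phase to the SMD (solvation model based on density) continuum model of acetonitrile at B3LYP-D3(BJ)/def2-SVP, in electronic energy, moves the barrier, counted from the separated molecules, by 0.8 kcal/mol, which counts as about the same.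

Where does the step lead? The path has a reaction energy of -12.7 kcal/mol in electronic energy between the minima at the two ends of the path at ωB97M-V/def2-TZVP//B3LYP-D3(BJ)/def2-SVP in the gas phase. The step carries a reaction energy of -18.6 kcal/mol in electronic energy between the separate, relaxed molecules of the two sides at ωB97M-V/def2-TZVP//B3LYP-D3(BJ)/def2-SVP in the gas phase. The blind forecast of -14.0 kcal/mol for the reaction energy in electronic energy between the separate, relaxed molecules of the two sides at ωB97M-V/def2-TZVP//B3LYP-D3(BJ)/def2-SVP in the gas phase lies 4.6 kcal/mol over the calculated value.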